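The groups at the reacting atoms can be read straight from the drawn reaction, `C/[N+:3]([CH2-:5])=[CH:2]/C#N.C/[CH:7]=[CH:9]/C=O>>C[N:3]1[CH2:5][C@H:9](C=O)[C@@H:7](C)[C@@H:2]1C#N`. As drawn, from left to right, this step is a 1,3-dipolar cycloaddition of an azomethine ylide to an alkene. In the ylide, N3 carries the formal positive charge and three substituents: a methyl group, the methylene end C5, and C2, to which it is joined by a double bond. C5 carries the formal negative charge and two hydrogens. C2 holds one hydrogen and a cyano group, so the two carbon ends of the ylide differ: C5 bears hydrogens alone, while the nitrile carbon stands directly on C2. The alkene partner has its double bond between C7 and C9, drawn trans. C7 holds one hydrogen and a methyl group; C9 holds one hydrogen and a formyl group, whose carbonyl carbon stands directly on the reacting atom. The two ends of the alkene are therefore different as well, and the labels pair them: C2, with its cyano group, meets C7, with its methyl group, and C5 meets C9, with its formyl group. Two bonds form, C2-C7 and C5-C9. C2-N3 and C7-C9 each drop to a single bond. The cyano group, the formyl group and both methyl groups are carried into the product as drawn. The product is a saturated five-membered ring closed through N3, in which N3 and C5 carry no formal charge and C2, C7 and C9 are stereocentres, each bearing one hydrogen and its group. The transition state of this step is exo, with the formyl group s-trans to the C7-C9 double bond. The geometries come from B3LYP-D3(BJ)/def2-SVP; the barriers, electronic energies in the gas phase, count from the complex of the two partners. From the separated molecules this step's barrier at B3LYP/def2-SVP reads 8.3 kcal/mol; they first bind to a complex 5.0 kcal/mol below them, and from that complex the barriers here are counted. Keep basis-set superposition in mind: with a double-zeta basis, partners that sit close use each other's basis functions, so the complex and the saddle point both come out a few kcal/mol too low relative to the separated molecules. This step's barrier reads 13.3 kcal/mol at B3LYP/def2-SVP and 9.8 kcal/mol at B3LYP-D3(BJ)/def2-SVP, a move by -3.5 kcal/mol. Eight of ten of the 308 steps of its class computed alike show a move between -3.2 kcal/mol and -1.3 kcal/mol, with a median of -2.1 kcal/mol: this step lies under the lower end of that span. For a next step of this class computed alike: add the class's median to the barrier at B3LYP/def2-SVP and allow for 1.1 kcal/mol: in eight of ten or more of these steps the sum lay that near the barrier at B3LYP-D3(BJ)/def2-SVP. This step's own sum, 11.2 kcal/mol, misses its barrier at B3LYP-D3(BJ)/def2-SVP by 1.4 kcal/mol: more than the allowance; without the median added the miss is 3.5 kcal/mol; this step is itself among the 308 steps counted.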